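The two molecules as drawn are an organic azide that carries a cyanomethyl group and vinyl acetate, an alkene whose substituted carbon bears the acetoxy oxygen. The whole change is `N#CC[N:6]=[N+:3]=[N-:5].CC(=O)O[CH:7]=[CH2:1]>>CC(=O)O[C@H:7]1[N:6](CC#N)[N:3]=[N:5][CH2:1]1`. The product is a ring of five atoms made of three nitrogens and two carbons. Two bonds form, N6-C7 and N5-C1.

In the calculation the reactant end of the path is one complex in which the two partners lie side by side.

The IAO charges on the labelled atoms, at B3LYP-D3(BJ)/def2-SVP, in e, each at the reactant end of the path, at the transition state and at the product end: N6 -0.29, -0.24, -0.12; N3 0.33, 0.17, -0.02; N5 -0.15, -0.14, -0.16; C7 0.05, 0.10, 0.14; C1 -0.33, -0.31, -0.18.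

N3 is the middle nitrogen of the azide, drawn with the formal positive charge and bonded to nitrogen on both sides. For this atom the calculation finds that on the way to the transition state N3 has become more negative by 0.16 e: the largest such shift among the labelled atoms.

Most of the shift in charge on the labelled atoms comes after the transition state.

Bond by bond, the Wiberg order (IAO basis, at B3LYP-D3(BJ)/def2-SVP) at the reactant end of the path, the transition state, the product end: N6-C7 0.00, 0.28, 0.99; N5-C1 0.00, 0.40, 1.00; N6-N3 1.51, 1.39, 1.10; C7-C1 1.92, 1.51, 0.99; N3-N5 2.33, 2.08, 1.85.

Over the bonds that form or break (N6-C7 and N5-C1), and not over those that only change their order, the synchronicity at the transition state comes to 0.83; at 1 all of them would have gone through the same share of their change in bond order.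

N5-C1 joins the terminal nitrogen of the azide to the methylene end of the alkene. N5-C1 makes up 64% of the stretching of the two forming bonds in the transition state's imaginary mode (378i cm-1): the largest share.

Both nitrogen-nitrogen bonds of the azide end at N3, which stays in the ring as one partner of the drawn double bond. Reactant end of the path, transition state, product end: in that order, the sum of the Wiberg orders of the changing bonds that end at one atom: N3 (N6-N3 and N3-N5): 3.84, 3.47, 2.95, the transition state's neither the lowest nor the highest of the three by as much as 0.10.

The climb from the azide and vinyl acetate to the five-membered transition state comes out as a 14.3 kcal/mol barrier in electronic energy above the separated molecules at ωB97M-V/def2-TZVP//B3LYP-D3(BJ)/def2-SVP in the gas phase.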